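In `C[C:4]#[N+:7][CH2-:1].c1ccc([C:8]#[CH:3])nc1>>C[C:4]1=[N:7][CH2:1][C:8](c2ccccn2)=[CH:3]1`, the methyl group sits on C4, and C1 is a bare methylene end next to N7. On the other partner, C3 carries only hydrogen, while C8 carries the pyridine ring, joined through the ring carbon next to the ring nitrogen. Two bonds form, C4-C3 and C1-C8. The product holds a five-membered ring with one nitrogen.

The step drawn here, read from left to right, is a 1,3-dipolar cycloaddition of a nitrile ylide to an alkyne.

What can be foreseen from these structures? One would expect the ylide to be high in energy, bent and easily distorted. The forecaster reasoned that the pyridine ring should polarize the alkyne and lower its empty orbital. It expected these features to keep the distortion penalty small. The forecaster thought that two pi bonds should give way to two strong carbon-carbon single bonds. It expected the step to run downhill, and it expected the conjugation lost from the alkyne to be only partly regained in the ring.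

How high is the saddle point? Here the level is ωB97M-V/def2-TZVP//B3LYP-D3(BJ)/def2-SVP in the gas phase, energies are told in electronic energy and a barrier is measured from the separated molecules, save where something else is named. The calculation gives a 5.6 kcal/mol barrier at ωB97M-V/def2-TZVP//B3LYP-D3(BJ)/def2-SVP in the gas phase, in electronic energy, above the separated molecules. The blind forecast of 9.0 kcal/mol for the barrier in electronic energy above the separated molecules at ωB97M-V/def2-TZVP//B3LYP-D3(BJ)/def2-SVP in the gas phase was 3.4 kcal/mol too high.

What does zero-point energy do to that figure? The step then carries a 6.2 kcal/mol barrier at ωB97M-V/def2-TZVP//B3LYP-D3(BJ)/def2-SVP in the gas phase, in electronic energy with zero-point energy, above the separated molecules.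

What about enthalpy? The enthalpy of activation is the enthalpy of the saddle point minus that of the separated molecules, the heat taken up on the way to the saddle point at constant pressure. For this quantity the step has a 6.1 kcal/mol barrier at ωB97M-V/def2-TZVP//B3LYP-D3(BJ)/def2-SVP in the gas phase, in enthalpy, above the separated molecules.

And free energy? Here the step faces a 17.4 kcal/mol barrier at ωB97M-V/def2-TZVP//B3LYP-D3(BJ)/def2-SVP in the gas phase, in free energy (harmonic, 1 atm), above the separated molecules. The low modes are treated next, and the count stands at an 18.6 kcal/mol barrier at ωB97M-V/def2-TZVP//B3LYP-D3(BJ)/def2-SVP in the gas phase, in free energy (low modes after Grimme, 1 atm), above the separated molecules. The other standard state brings a 15.5 kcal/mol barrier at ωB97M-V/def2-TZVP//B3LYP-D3(BJ)/def2-SVP in the gas phase, in free energy (harmonic, 1 M), above the separated molecules. With the low modes treated once more, it brings a 16.7 kcal/mol barrier at ωB97M-V/def2-TZVP//B3LYP-D3(BJ)/def2-SVP in the gas phase, in free energy (low modes after Grimme, 1 M), above the separated molecules.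

Where does the step lead? The path closes with a reaction energy of -96.1 kcal/mol at ωB97M-V/def2-TZVP//B3LYP-D3(BJ)/def2-SVP in the gas phase, in electronic energy, between the minima at the two ends of the path. The same path carries a reaction energy of -91.6 kcal/mol at B3LYP-D3(BJ)/def2-SVP in the gas phase, in electronic energy, between the minima at the two ends of the path. The step as a whole has a reaction energy of -100.7 kcal/mol at ωB97M-V/def2-TZVP//B3LYP-D3(BJ)/def2-SVP in the gas phase, in electronic energy, between the separate, relaxed molecules of the two sides. The blind forecast of -68.0 kcal/mol for the reaction energy in electronic energy between the separate, relaxed molecules of the two sides at ωB97M-V/def2-TZVP//B3LYP-D3(BJ)/def2-SVP in the gas phase was 32.7 kcal/mol too high.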